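The frontier orbitals of the two molecules in `[CH:7]#[N+:9][CH2-:5].C[C:8](C)=[CH:6]CC#N>>C[C:8]1(C)[CH2:5][N:9]=[CH:7][C@H:6]1CC#N` give this case its starting point. The step drawn here, read from left to right, is a 1,3-dipolar cycloaddition of a nitrile ylide to an alkene. Partner A is `[CH:7]#[N+:9][CH2-:5]`, which bears C5, C7 and N9, and partner B is `C[C:8](C)=[CH:6]CC#N`, which bears C6 and C8. For partner A, the calculation places the HOMO of partner A at -5.8 eV at B3LYP-D3(BJ)/def2-SVP and the LUMO of partner A at -0.5 eV at B3LYP-D3(BJ)/def2-SVP. Partner B has the HOMO of partner B at -7.1 eV at B3LYP-D3(BJ)/def2-SVP and the LUMO of partner B at -0.1 eV at B3LYP-D3(BJ)/def2-SVP. Which pairing of a filled with an empty orbital lies closer in energy? The gap from the HOMO of partner B to the LUMO of partner A at B3LYP-D3(BJ)/def2-SVP, 6.6 eV, is larger than the gap from the HOMO of partner A to the LUMO of partner B at B3LYP-D3(BJ)/def2-SVP, 5.6 eV.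

The drawn structures define the task. In partner A, N9 carries the formal positive charge and links C7, which bears one hydrogen, to the methylene end C5, which carries the formal negative charge. In partner B, C8 bears two methyl groups, while C6 bears one hydrogen and a methylene group that ends in the cyano group. Two bonds form, C7-C6 and C5-C8, while C6-C8 drops to a single bond and C7-N9 drops from a triple to a double bond. The product `CC1(C)CN=C[C@H]1CC#N` holds a ring of five atoms. How far has each new bond come at the saddle point, and does either differ from the other?

The saddle point shows C7-C6 at 2.42 Å and C5-C8 at 2.39 Å at the transition state. The corresponding bonds in the product are C7-C6 at 1.52 Å at the product end of the path and C5-C8 at 1.56 Å. The charges are IAO charges and the bond orders are of Wiberg's kind, in the IAO basis, at B3LYP-D3(BJ)/def2-SVP. The new bonds stand at a C7-C6 bond order of 0.26 at the transition state and a C5-C8 bond order of 0.27. The two forming bonds have made 27% of their change in bond order on average, and at the transition state, C5-C8 and C7-C6 are about equally far along. The partners' existing bonds show a C6-C8 bond order of 1.59 at the transition state and an N9-C5 bond order of 1.44. Where does this point lie on the path? The transition state is early, and the path has a single stage. Which way does charge move between the partners? Partner A has given up 0.10 e of charge at the transition state.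

The energies come next. The level is ωB97M-V/def2-TZVP//B3LYP-D3(BJ)/def2-SVP in the gas phase, the energies are given in free energy (harmonic, 1 atm) and a barrier is counted from the complex of the two partners, unless something else is named. What does it cost to bend each partner into shape? The electronic distortion energy of partner B at B3LYP-D3(BJ)/def2-SVP in the gas phase, 8.4 kcal/mol, is smaller than that of partner A, 13.2 kcal/mol. Set beside these costs is an electronic interaction energy of -15.6 kcal/mol between the two distorted partners at the transition state at B3LYP-D3(BJ)/def2-SVP in the gas phase. How high is the barrier? The calculation gives a 20.0 kcal/mol barrier in free energy (harmonic, 1 atm) above the complex of the two partners at ωB97M-V/def2-TZVP//B3LYP-D3(BJ)/def2-SVP in the gas phase. Where does the step end? Its end is marked by a -56.9 kcal/mol reaction energy in free energy (harmonic, 1 atm) between the minima at the two ends of the path at ωB97M-V/def2-TZVP//B3LYP-D3(BJ)/def2-SVP in the gas phase.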